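The ring of `C[C@@H:7]1[CH:8]=[C:5](OC(F)(F)F)[CH2:4][N:3]=[N:9]1` carries a methyl group on C7 and a trifluoromethoxy group on C5. The step as drawn is `C[C@@H:7]1[CH:8]=[C:5](OC(F)(F)F)[CH2:4][N:3]=[N:9]1>>C/[CH:7]=[CH:8]/[C:5](OC(F)(F)F)=[CH2:4].[N:3]#[N:9]`.

As drawn, from left to right, this step is a retro-Diels-Alder loss of dinitrogen from a 3,6-dihydropyridazine to a diene.

What makes up the ring? Six atoms close it, in the order N9, C7, C8, C5, C4, N3, and N3 is joined back to N9 by a double bond. A second double bond joins C8 and C5. C7 bears one hydrogen beside its methyl group and is the one stereocentre drawn. C4 is a methylene carbon, and C8 bears one hydrogen.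

What stands on the product side? There are two molecules: the open-chain diene `C/[CH:7]=[CH:8]/[C:5](OC(F)(F)F)=[CH2:4]` and dinitrogen, `[N:3]#[N:9]`. The diene has a chain of four carbons, C7, C8, C5 and C4, with the methyl group at the C7 end and a methylene group, C4, at the other. Its double bond between C7 and C8 is drawn trans.

Which bonds are gone? C7-N9 breaks, and C4-N3 breaks.

Which bonds are new in kind? C7-C8 rises to a double bond, and C5-C4 rises to a double bond. C8-C5 drops to a single bond. N3-N9 rises to a triple bond.

Both levels are run on one set of geometries, from B3LYP-D3(BJ)/def2-SVP; a reaction energy is the difference between the separate, relaxed molecules of the two sides; electronic energies in the gas phase are used throughout.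

The reaction energy of this step is -38.5 kcal/mol at B3LYP/def2-SVP, -34.0 kcal/mol at B3LYP-D3(BJ)/def2-SVP, a shift of +4.5 kcal/mol.

For this class (345 counted steps), the median shift is +3.9 kcal/mol, with eight of ten between +3.3 kcal/mol and +5.6 kcal/mol; this step is among those counted and lies inside that span.

For a further step of this class, the class's rule gives that step's reaction energy at B3LYP-D3(BJ)/def2-SVP as the one at B3LYP/def2-SVP plus 3.9 kcal/mol, with a margin of 1.7 kcal/mol, as far as that span reaches from the median; the margin is on the shift between the two levels alone, not on how accurate either level is.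

For this step the rule yields -38.5 kcal/mol plus 3.9 kcal/mol, that is -34.6 kcal/mol, against -34.0 kcal/mol at B3LYP-D3(BJ)/def2-SVP; the difference, 0.6 kcal/mol, is inside the margin.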